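The reactant `CC1=[N:5][CH2:3][CH2:8]O1` is a five-membered ring. N5 is doubly bonded to a ring carbon that bears a methyl group and the ring oxygen. On its other side N5 is singly bonded to C3, a methylene carbon that carries H3. C3 is joined to C8, a second methylene carbon, and C8 is bonded to the ring oxygen. The product `CC(O[CH3:8])=[N+:5]=[CH-:3]` is an open chain in which C8 has become the carbon of a methyl group on oxygen, while C3 is a terminal carbon with a formal negative charge next to a formally positive N5. Three changes can be read off the drawings. C3-C8 breaks, which opens the ring. C3-H3 breaks, and C8-H3 forms. The three reacting atoms C3, H3 and C8 make up a three-membered ring at the transition state, and no second molecule takes part.

From the structures alone a forecaster worked out what should happen. The forecaster reasoned that a stretching ring bond would polarize its two ends. It thought that the oxygen lone pair would support the emerging vacancy on C8, and that the unsaturated unit at N5 would take up negative charge growing on C3. The forecaster argued that this charge separation would then push H3 across as a hydride-like hydrogen. The carbon-carbon cleavage was therefore expected to come first and the hydrogen transfer second, through a single transition state but in two recognizable stages. The forecaster judged that the cost should be high, since a full single bond between carbons would be given up and the ylide product would be poorly stabilized. It expected a late transition state for the same reason.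

Two conventions are needed for the walk along the path: the charges are IAO charges and the bond orders are of Wiberg's kind, in the IAO basis. Further, energies are given in electronic energy at B3LYP-D3(BJ)/def2-SVP in the gas phase, unless something else is named, and a barrier is counted from the minimum at the reactant end of the path.

The place to look at on the reactant side of the summit is the ring bond and the position of H3 relative to its two carbons: 25% into the stretch of the path in which the bonds change, the electronic energy at B3LYP-D3(BJ)/def2-SVP in the gas phase stands at 55.7 kcal/mol above the minimum at the reactant end of the path; C8-H3 is 2.35 Å long (bond order 0.00), C3-H3 is 1.09 Å long (0.94), C3-C8 is 2.34 Å long (0.67). What to watch next is the hydrogen, which has to leave one carbon for the other, and the energy at which this happens. Where is the summit? In the calculation, the transition state lies at 60% of the stretch of the path in which the bonds change. The top of the path corresponds to a 75.7 kcal/mol barrier in electronic energy above the minimum at the reactant end of the path at B3LYP-D3(BJ)/def2-SVP in the gas phase. A single-point energy on the same geometries yields an 86.6 kcal/mol barrier in electronic energy above the minimum at the reactant end of the path at ωB97M-V/def2-TZVP//B3LYP-D3(BJ)/def2-SVP in the gas phase. On the height, the blind forecast of 72.0 kcal/mol for the barrier in electronic energy above the minimum at the reactant end of the path at B3LYP-D3(BJ)/def2-SVP in the gas phase came out 3.7 kcal/mol too low.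

Beyond the summit the question is where H3 has settled and what remains between the two carbons: 99% into the stretch of the path in which the bonds change, the electronic energy at B3LYP-D3(BJ)/def2-SVP in the gas phase stands at 62.3 kcal/mol above the minimum at the reactant end of the path; C8-H3 is 1.11 Å long (bond order 0.89), C3-H3 is 1.99 Å long (0.06), C3-C8 is 2.82 Å long (0.03).

Do the bonds change one after the other? For the ring bond, C3-C8 is half changed at 44% of the stretch of the path in which the bonds change, and for the new bond to hydrogen, C8-H3 is half changed at 63% of that stretch. On the sequence, the blind forecast that C3-C8 would change before C8-H3 along the path holds: along the path C8-H3 lags behind C3-C8. For the old bond to hydrogen, along the path C3-H3 lags behind C3-C8. On the location of the summit, the blind forecast that the transition state would be late does not hold: judged by how far the bond changes have come, the transition state is central. On the form of the path, the forecast that the path would run in two stages does not hold: the path runs in one stage.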